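In `COc1ccc([C:6]2=[C:9](Cl)[C:8](=[O:7])[C:3](=[O:2])[O:5]2)cc1>>COc1ccc([C:6]([C:9](Cl)=[C:8]=[O:7])=[O:5])cc1.[C-:3]#[O+:2]`, the molecule on the left carries a para-methoxyphenyl group on C6 and a chlorine on C9, and these two carbons share a double bond. Next to C9 stand two neighbouring carbonyl carbons, C8 with its oxygen O7 and C3 with its oxygen O2. The step drawn here, read from left to right, is a loss of carbon monoxide from a furan-2,3-dione to an alpha-oxoketene. The reactant, `COc1ccc([C:6]2=[C:9](Cl)[C:8](=[O:7])[C:3](=[O:2])[O:5]2)cc1`, is a single molecule with a five-membered ring of four carbons and one oxygen. O5 is the ring oxygen, and it joins C6 to C3. C3 is the carbonyl carbon of a cyclic ester, while C8 beside it is a ketone carbon. The product side holds two molecules: the open chain `COc1ccc([C:6](=[O:5])[C:9](Cl)=[C:8]=[O:7])cc1` and carbon monoxide, `[C-:3]#[O+:2]`. O5-C3 breaks, and C3-C8 breaks in the same step. These two cuts free C3 from the ring, and it departs with O2. The carbon monoxide is drawn with a triple bond between C3 and O2, with a formal minus charge on C3 and a formal plus charge on O2. The drawing has no new connection between atoms on the product side. O5-C6 rises to a double bond, and O5 is now a ketone oxygen on C6. C9-C6 drops to a single bond. C8-C9 rises to a double bond, and C8 is now the central carbon of the ketene. Geometries, harmonic frequencies and energies are all computed at B3LYP-D3(BJ)/def2-SVP in the gas phase; a reaction energy here is the product side's energy less the reactant side's, taken between the separate, relaxed molecules of the two sides; the class is one in which one molecule becomes two. In electronic energy the reaction energy is 30.2 kcal/mol, with zero-point energy 26.0 kcal/mol: this step's correction comes to -4.2 kcal/mol. Every vibration keeps some energy even at absolute zero, its zero-point energy; two molecules made from one have fewer vibrations together than the one had. Over all 8,144 computed steps in which one molecule becomes two, whatever their class, none larger than 24 non-hydrogen atoms, around a median of -3.8 kcal/mol, four in five of the corrections lie from -5.0 kcal/mol to -2.4 kcal/mol; for a step whose class is not counted, that gives: electronic reaction energy less 3.8 kcal/mol, margin 1.4 kcal/mol. For the 350 steps counted in this class alone the correction has a median of -4.3 kcal/mol and spans -4.5 kcal/mol to -3.9 kcal/mol in four cases of five; this step's own correction lies inside that range. On a further step of the class the estimate of the reaction energy with zero-point energy is its electronic reaction energy less 4.3 kcal/mol, give or take 0.4 kcal/mol, that range's farthest reach from its median; what the margin covers is the correction's spread, not the error of a reaction energy. Here the rule by the count of molecules yields 26.4 kcal/mol and the calculation 26.0 kcal/mol: a gap of 0.4 kcal/mol, inside that rule's margin of 1.4 kcal/mol. By the class's median, 30.2 kcal/mol less 4.3 kcal/mol, the estimate for this step is 25.9 kcal/mol: a gap of 0.1 kcal/mol to the computed 26.0 kcal/mol, inside the class's margin of 0.4 kcal/mol; on this step the class's rule is the closer of the two. B3LYP-D3(BJ)/def2-SVP puts this step's electronic reaction energy too high: on the same geometries ωB97M-V/def2-TZVP gives +21.6 kcal/mol.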